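On seeing `c1(ccc(Cn2cc(c3ccccc23)/[CH:5]=[CH:2]/C(CC(C(=O)OCC)=O)=O)cc1)Cl.o1[cH:7][cH:6][cH:1][cH:3]1>>c1c2c(c([C@@H:5]3[C@@H:2](C(CC(C(OCC)=O)=O)=O)[C@@H:7]4O[C@H:3]3[CH:1]=[CH:6]4)cn2Cc2ccc(cc2)Cl)ccc1`, the forecaster thought of the furan as a poor diene. It reasoned that the ring would sacrifice a stabilisation of its own, and it concluded that this loss would weigh on the barrier. The forecaster was given the structures, the bonds that change, the method and what was asked, but no number.

The drawing fixes the atoms to watch. C2 and C5 are the alkene carbons of the substrate, joined by a double bond. C2 bears the ketone carbonyl of the ester chain, and C5 bears the ring system with the chlorobenzyl group on nitrogen. C3 and C7 are the furan carbons bonded to the ring oxygen, and C1 and C6 are the other two furan carbons. C5-C3 forms and C2-C7 forms, and in the product the ring oxygen bridges C3 and C7. C2-C5 falls to a single bond, as do C3-C1 and C6-C7, and C1-C6 becomes a double bond.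

The forecaster reasoned that the acyl group on C2 would lower the acceptor orbital of the alkene. That should make C5 the electrophilic end. It expected the indolyl group on C5 to work against this by donating into the enone. The forecaster argued that this push-pull conjugation would be partly lost at the transition state, and that the barrier would rise with the loss. Even so, the polarisation should point the same way. The forecaster pictured C3 attacking C5, with negative charge gathering at C2 and positive charge on the furan ring. So it expected C5-C3 to be the more advanced bond at the transition state and C2-C7 to be the less advanced one. The forecaster reasoned that contact between the large substrate and the furan would bring the barrier down somewhat, while the lost conjugation would push it up.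

This is a Diels-Alder reaction.

Both geometries and energies were computed with OrbMol v2 (a neural network potential). The potential imitates ωB97M-V with def2-TZVPD. Geometries and energies both include a correction from a small network taught on related steps at the potential's target DFT level.

Numbers mean gas-phase electronic energy, counted from the isolated molecules.

The overall balance of the step is an energy of reaction of -13.8 kcal/mol between the separate, relaxed molecules of both sides. The height of the transition state is a barrier that comes to 16.6 kcal/mol, and the blind guess of 20.0 kcal/mol for the barrier proved 3.4 kcal/mol too high. The path started from one starting conformer.

Next comes the geometry. Bond orders (Wiberg) and charges come from GFN2-xTB. Of the bonds drawn as forming, the computed structure shows a C5-C3 bond order of 0.45 at the saddle and a C2-C7 bond order of 0.28. The alkene bond stands at a C2-C5 bond order of 1.33. The furan ring contributes a C3-C1 bond order of 1.27, a C1-C6 bond order of 1.55 and a C6-C7 bond order of 1.34.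

The distances complete the account. C5 and C3 stand at a C5-C3 distance of 1.96 Å at the saddle, beside C5-C3 measuring 1.56 Å at the product end of the path. The blind guess of 2.05 Å for C5-C3 at the transition state proved 0.09 Å too long. The pair C2 and C7 shows a C2-C7 length of 2.26 Å at the saddle point, next to a C2-C7 distance of 1.57 Å at the end of the path. The blind forecast of 2.40 Å for C2-C7 at the saddle was 0.14 Å too long. The carbonyl group on the alkene lies under the diene (endo), and the other approach is not told here.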